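`CC(=O)OCC1(COC(C)=O)C[C:2](=[O+:9][O-:1])C1`

Reading the drawing, C2 sits between two ring methylene groups and carries a chain of two oxygens, O9 and then O1: `CC(=O)OCC1(COC(C)=O)C[C:2](=[O+:9][O-:1])C1>>CC(=O)OCC1(COC(C)=O)C[C:2]2(C1)[O:9][O:1]2`. As drawn, from left to right, this step is a closure of a carbonyl oxide to a dioxirane.

On the reactant side, C2 is double-bonded to O9. O9 carries the formal plus charge, and O1, bonded to O9 alone, carries the formal minus charge. C2 bears no hydrogen, and each of its two methylene neighbours bears just its two hydrogens. Both methylene groups lead to one further ring carbon, and that carbon bears two identical arms. Each arm is a methylene group joined through oxygen to an acetyl group, which makes it an acetate ester. The carbocycle is a four-membered ring.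

The product is a spiro compound, a dioxirane built on that same carbocycle. Its second ring is three-membered, made of one carbon and two oxygens, and the two rings share one atom. That shared atom is C2, which now has four neighbours: the two methylene carbons, O9 and O1. C2-O1 is the new bond, and it closes the dioxirane ring. C2-O9 drops to a single bond. No bond between the labelled atoms is gone. O1 now has two neighbours, C2 and O9. The formal plus and minus charges of the reactant are both absent from the product, which is drawn neutral at every atom.

A reaction energy is the difference between the reactant and the product, each at its lowest located minimum; the geometries come from B3LYP-D3(BJ)/def2-SVP and stay the same at both levels; the energies are electronic, in the gas phase. At M06-2X/def2-TZVP this step's reaction energy is -26.2 kcal/mol; at ωB97M-V/def2-TZVP it is -25.3 kcal/mol: the reaction energy shifts by +0.9 kcal/mol. Among the 32 steps counted for this class, the same change of level shifts the reaction energy by +1.3 kcal/mol in the median, by +1.0 kcal/mol to +1.4 kcal/mol in eight of ten; not among those counted, this step lies under that span. With a further step of this class in hand, the estimate of the reaction energy at ωB97M-V/def2-TZVP is the value at M06-2X/def2-TZVP plus 1.3 kcal/mol; 0.3 kcal/mol is the margin, as far as that span reaches from the median; such a margin covers the move from one level to the other and says nothing of the error left at the second. Worked on this step, -26.2 kcal/mol plus 1.3 kcal/mol makes -24.9 kcal/mol; the value computed at ωB97M-V/def2-TZVP is -25.3 kcal/mol; the difference, 0.4 kcal/mol, is outside the margin; without the median shift the two values lie 0.9 kcal/mol apart.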